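In `N#CC[N:7]=[N+:1]=[N-:9].C[C:6]#[C:4]C#N>>C[c:6]1[n:7](CC#N)[n:1][n:9][c:4]1C#N` each reactant carries a cyano group near its reacting atoms: on the alkyne it stands directly on C4, and on the azide it stands on the methylene carbon attached to N7. As drawn, from left to right, this step is a 1,3-dipolar cycloaddition of an azide to an alkyne. The azide `N#CC[N:7]=[N+:1]=[N-:9]` holds a chain of three nitrogens, N7, N1 and N9. N7 bears the cyanomethyl group and is drawn with a double bond to N1. N1 carries the formal positive charge and is drawn with another double bond to N9, which carries the formal negative charge and has no substituent. N7 is the substituted end of the chain and N9 the free end. The alkyne `C[C:6]#[C:4]C#N` has a methyl group on C6 and a cyano group on C4, the two carbons of its triple bond, and neither carbon bears hydrogen. Two bonds form in this step, each between an end of the azide chain and a carbon of the alkyne: N7-C6 joins the substituted nitrogen to the methyl-bearing carbon, and N9-C4 joins the free nitrogen to the cyano-bearing carbon. N7-N1 and N1-N9 are drawn double on the left and C6-C4 triple; all three stand as ring bonds on the right. The bonds of the two cyano groups, the methyl group and the methylene carbon are outside these changes. New in the product `C[c:6]1[c:4](C#N)[n:9][n:1][n:7]1CC#N` is a five-membered ring of N7, N1, N9, C4 and C6, uncharged as drawn, with the cyanomethyl group on N7 and the methyl group on C6 on neighbouring ring atoms and the cyano group on C4. Electronic energies in the gas phase, barriers from the separated molecules; both levels on geometries from B3LYP-D3(BJ)/def2-SVP. The barrier of this step: 23.0 kcal/mol at M06-2X/def2-TZVP; 20.4 kcal/mol at ωB97M-V/def2-TZVP; the move, -2.6 kcal/mol. The class's own record, 125 steps computed alike: a median move of -2.7 kcal/mol, eight of ten from -3.2 kcal/mol to -2.3 kcal/mol: this step lies inside that span. In eight of ten or more of these steps the class's median, added to the barrier at M06-2X/def2-TZVP, gave the barrier at ωB97M-V/def2-TZVP to within 0.5 kcal/mol: on a next step of the class computed alike allow for that much. On this step itself 23.0 kcal/mol with the median added gives 20.3 kcal/mol, 0.1 kcal/mol from the 20.4 kcal/mol at ωB97M-V/def2-TZVP: within that allowance.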